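What has to be made and what has to be broken? Reading `[H]/[N:2]=[C:4](\[OH:7])[C:6](C)=[C:5]=C>>C=[C:5]([OH:7])[C:6](C)=[C:4]=[NH:2]` atom by atom, O7-C5 forms and C4-O7 breaks. The hydroxyl group leaves C4, the carbon that carries the imine nitrogen N2, and arrives at C5, the central carbon of the allene unit. C6, which carries the methyl group, lies between the two carbons and stays bonded to each of them. In the drawn structures C6-C5 drops to a single bond, and C4-C6 rises to a double bond. The reactant is `[H]/[N:2]=[C:4](\[OH:7])[C:6](C)=[C:5]=C` and the product is `C=[C:5]([OH:7])[C:6](C)=[C:4]=[NH:2]`, in which C4 is doubly bonded on both sides.

What does the saddle point look like? Four of the five labelled atoms form a ring there: O7, C4, C6 and C5. N2 stands outside that ring, and so does the bond C4-N2.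

Before any number can be trusted, the conventions have to be known: which energy, which medium, counted from where, and at which level the geometries were found? For the rest of this account, what follows is electronic energy at B3LYP-D3(BJ)/def2-SVP in the gas phase wherever nothing else is named, with each barrier counted from the minimum at the reactant end of the path. Every other level enters as a single point on those optimised geometries.

Two questions stay open. How high is the barrier for moving the hydroxyl group across C6? And how much does the value depend on which level is named beside it?

The first question comes first, with the levels taken in turn: on the geometries optimised at B3LYP-D3(BJ)/def2-SVP, the saddle point's and those of the minima on both sides, the barrier in electronic energy above the minimum at the reactant end of the path in the gas phase comes to 51.9 kcal/mol at B3LYP-D3(BJ)/def2-SVP, 52.0 kcal/mol at B3LYP/def2-SVP, 55.5 kcal/mol at M06-2X/def2-TZVP and 53.2 kcal/mol at ωB97M-V/def2-TZVP.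

Where do the two ends of the path stand relative to each other? At the level of the geometries the calculation gives a reaction energy in electronic energy between the minima at the two ends of the path at B3LYP-D3(BJ)/def2-SVP in the gas phase that comes to 1.4 kcal/mol. The first of the single points has a reaction energy in electronic energy between the minima at the two ends of the path at B3LYP/def2-SVP//B3LYP-D3(BJ)/def2-SVP in the gas phase that comes to 1.7 kcal/mol. The next single point yields a reaction energy in electronic energy between the minima at the two ends of the path at M06-2X/def2-TZVP//B3LYP-D3(BJ)/def2-SVP in the gas phase that comes to 1.3 kcal/mol. The remaining level returns a reaction energy in electronic energy between the minima at the two ends of the path at ωB97M-V/def2-TZVP//B3LYP-D3(BJ)/def2-SVP in the gas phase that comes to 2.1 kcal/mol.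

Now the second question, asked of the barrier alone and in the same order of levels. What does the first of the single points do to it? Here, in electronic energy in the gas phase, the change from B3LYP-D3(BJ)/def2-SVP to B3LYP/def2-SVP//B3LYP-D3(BJ)/def2-SVP moves the barrier, counted from the minimum at the reactant end of the path, by 0.1 kcal/mol, which counts as about the same. And the next level in the row? As computed, in electronic energy in the gas phase, the change from B3LYP-D3(BJ)/def2-SVP to M06-2X/def2-TZVP//B3LYP-D3(BJ)/def2-SVP raises the barrier, counted from the minimum at the reactant end of the path, by 3.6 kcal/mol. One level is left to ask about, and in electronic energy in the gas phase, the change from B3LYP-D3(BJ)/def2-SVP to ωB97M-V/def2-TZVP//B3LYP-D3(BJ)/def2-SVP raises the barrier, counted from the minimum at the reactant end of the path, by 1.3 kcal/mol.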